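`CC(C)/[CH:3]=[N+:7](\C)[CH2-:5].C[C:4]#[CH:2]>>CC(C)[C@@H:3]1[N:7](C)[CH2:5][CH:2]=[C:4]1C`

`CC(C)/[CH:3]=[N+:7](\C)[CH2-:5].Cl[C:4]#[CH:2]>>CC(C)[C@H:3]1[N:7](C)[CH2:5][CH:2]=[C:4]1Cl`

The pair shown is made of two reactions of a single class: from left to right as drawn, a 1,3-dipolar cycloaddition of an azomethine ylide to an alkyne each time.

The methyl member and the chloro member differ in one group: C4 carries a methyl group in the methyl member and a chlorine atom in the chloro member. The left-hand side of each reaction holds two separate molecules. One is the azomethine ylide, in which N7 has a positive formal charge, a methyl group and a double bond to C3, C3 carries an isopropyl group, and C5 is a methylene end with a negative formal charge. The other is a terminal alkyne, with a triple bond between C4 and the hydrogen-bearing C2. The right-hand side holds one neutral molecule with a five-membered ring, running N7, C3, C4, C2, C5. Two bonds are new there: C3-C4 and C5-C2. C3-N7 drops to a single bond, and C4-C2 is a double bond where the left-hand side has a triple bond. The formal charges on N7 and C5 are gone, and no pair of atoms bonded on the left-hand side is separated on the right-hand side. The changed group sits directly on C4, an atom whose bonds change, on both sides: on an alkyne carbon on the left-hand side, and on a ring carbon bonded to C3 and C2 on the right-hand side.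

Lower means more negative or less positive, and a lower member is named only where the two differ by more than 1.0 kcal/mol; the four reaction energies are computed at B3LYP-D3(BJ)/def2-SVP for the gas phase; structures are not part of the comparison: reactants and products are those of B3LYP-D3(BJ)/def2-SVP, and so are the harmonic frequencies; right-hand side less left-hand side, taken between the separate, relaxed molecules of the two sides: that is either member's reaction energy; the conditions behind a free energy are an ideal gas at 1 atm for each molecule, and 298.15 K; two molecules end as one in both reactions: translation and rotation are given up for vibration, a loss of entropy that the free energy counts and the electronic energy does not. In electronic energy the methyl member shows a reaction energy of -89.1 kcal/mol, the chloro member one of -98.8 kcal/mol; the difference comes to 9.7 kcal/mol, and the lower value belongs to the chloro member. For the reaction energy in free energy the calculation returns -70.7 kcal/mol for the methyl member and -81.1 kcal/mol for the chloro member: a difference of 10.4 kcal/mol, and the chloro member lies lower. The difference, the chloro member's reaction energy less the methyl member's, is itself a reaction energy: that of a formal exchange, the chloro member's reaction run forwards and the methyl member's run backwards. The step from electronic energy to free energy changes the reaction energy of the methyl member by +18.4 kcal/mol and that of the chloro member by +17.7 kcal/mol; with its sign, the difference is -9.7 kcal/mol before and -10.4 kcal/mol after the change, 0.7 kcal/mol apart. Within the class (545 counted pairs from 374 reactions), one reaction energy shifts by 17.7 kcal/mol and a pair's difference by 0.7 kcal/mol (median sizes); in eight pairs out of ten the difference changes by 1.6 kcal/mol at most; of 468 pairs with a lower member in electronic energy, that member is still the lower in free energy in 429, the other one in none, and the call is too close in 39; this pair is part of that count. For a pair of the class that was not counted, take the difference in free energy to be its value in electronic energy: within 1.6 kcal/mol of that value eight times out of ten; the lower member stays the lower in 429 of 468 pairs that can be ranked; single reaction energies are shifted at least twice as much, 17.7 kcal/mol against 0.7 kcal/mol in the median; the accuracy of the harmonic treatment is not what these counts test. This pair: a change of 0.7 kcal/mol in the difference, within the 1.6 kcal/mol that covers eight pairs in ten; in electronic energy as in free energy, the lower reaction energy belongs to the chloro member.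

How often such an estimate holds was counted on some computed cases of the class; for further cases it may hold less often.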